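`CO[c:3]1[cH:2][cH:6]o[cH:4]1.CCC(=O)/[CH:5]=[CH:8]\C`

The methoxy group sits on C3 of the five-membered ring, directly beside C4, and the ring oxygen links C4 to C6. In the open-chain partner, the propanoyl group sits on C5 and a methyl group on C8. The step as drawn is `CO[c:3]1[cH:2][cH:6]o[cH:4]1.CCC(=O)/[CH:5]=[CH:8]\C>>CCC(=O)[C@H:5]1[C@H:6]2O[C@H:4]([C:3](OC)=[CH:2]2)[C@H:8]1C`.

The step drawn here, read from left to right, is a Diels-Alder reaction.

Which bonds change? C6-C5 and C4-C8 are the two new bonds. C5-C8, C3-C4 and C6-C2 each drop to a single bond, and C2-C3 rises to a double bond. The ring oxygen ends up as a bridge between C4 and C6. The transition state taken here is exo, with the ketone's carbonyl group s-cis to the C5-C8 double bond, and its reacting atoms form a ring of six.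

How hard should this step be? From the structures one would expect the ketone on C5 and the methoxy group on C3 to make a reasonably good electronic match. The forecaster reasoned that the methyl group on C8 would push the barrier up. The forecaster thought that the five-membered ring would pay a price on becoming the oxygen-bridged product, and it expected the methyl group to leave a cost there as well. Those costs should eat much of the gain from the two new carbon-carbon bonds.

How high is the barrier, then? On the energies that come next, the level is ωB97M-V/def2-TZVP//B3LYP-D3(BJ)/def2-SVP in the gas phase, the energies are given in electronic energy and a barrier is counted from the separated molecules, unless something else is named. The step meets a barrier that comes to 17.7 kcal/mol in electronic energy above the separated molecules at ωB97M-V/def2-TZVP//B3LYP-D3(BJ)/def2-SVP in the gas phase. The blind forecast of 22.0 kcal/mol for the barrier in electronic energy above the separated molecules at ωB97M-V/def2-TZVP//B3LYP-D3(BJ)/def2-SVP in the gas phase turned out 4.3 kcal/mol too high.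

What becomes of that barrier in other kinds of energy? Zero-point energy comes in with a barrier that comes to 19.2 kcal/mol in electronic energy with zero-point energy above the separated molecules at ωB97M-V/def2-TZVP//B3LYP-D3(BJ)/def2-SVP in the gas phase. The enthalpy of activation is the difference in enthalpy between the saddle point and the separated molecules, the heat needed to reach that point at constant pressure. The calculation has a barrier that comes to 18.6 kcal/mol in enthalpy above the separated molecules at ωB97M-V/def2-TZVP//B3LYP-D3(BJ)/def2-SVP in the gas phase. On the geometry's own level, going from electronic energy to enthalpy at B3LYP-D3(BJ)/def2-SVP in the gas phase moves the barrier, counted from the separated molecules, by 0.9 kcal/mol: the two values count as about the same.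

The free energy brings a barrier that comes to 32.5 kcal/mol in free energy (harmonic, 1 atm) above the separated molecules at ωB97M-V/def2-TZVP//B3LYP-D3(BJ)/def2-SVP in the gas phase. On the geometry's own level, going from electronic energy to free energy (harmonic, 1 atm) at B3LYP-D3(BJ)/def2-SVP in the gas phase raises the barrier, counted from the separated molecules, by 14.8 kcal/mol. Another treatment of the low modes leaves a barrier that comes to 33.2 kcal/mol in free energy (low modes after Grimme, 1 atm) above the separated molecules at ωB97M-V/def2-TZVP//B3LYP-D3(BJ)/def2-SVP in the gas phase. A switch of standard state then gives a barrier that comes to 30.6 kcal/mol in free energy (harmonic, 1 M) above the separated molecules at ωB97M-V/def2-TZVP//B3LYP-D3(BJ)/def2-SVP in the gas phase. That same switch, applied to the other treatment of the low modes, gives a barrier that comes to 31.3 kcal/mol in free energy (low modes after Grimme, 1 M) above the separated molecules at ωB97M-V/def2-TZVP//B3LYP-D3(BJ)/def2-SVP in the gas phase.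

Does the level of theory matter once the geometries stay fixed? The barrier in electronic energy above the separated molecules in the gas phase, always with the saddle point and the minima on both sides as optimised at B3LYP-D3(BJ)/def2-SVP, comes to 14.3 kcal/mol at B3LYP-D3(BJ)/def2-SVP, 15.7 kcal/mol at M06-2X/6-311+G(d,p), 14.8 kcal/mol at M06-2X/6-31G(d), 18.0 kcal/mol at M06-2X/def2-TZVP and 17.7 kcal/mol at ωB97M-V/def2-TZVP. Taking the other levels one at a time, with B3LYP-D3(BJ)/def2-SVP as the reference, M06-2X/6-31G(d)//B3LYP-D3(BJ)/def2-SVP moves the barrier, counted from the separated molecules, by no more than 0.5 kcal/mol, in electronic energy in the gas phase: the two values count as about the same. Next, with B3LYP-D3(BJ)/def2-SVP as the reference, M06-2X/6-311+G(d,p)//B3LYP-D3(BJ)/def2-SVP gives a barrier, counted from the separated molecules, that is 1.4 kcal/mol higher, in electronic energy in the gas phase. Then, with B3LYP-D3(BJ)/def2-SVP as the reference, M06-2X/def2-TZVP//B3LYP-D3(BJ)/def2-SVP gives a barrier, counted from the separated molecules, that is 3.7 kcal/mol higher, in electronic energy in the gas phase.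

Where does the step lead?

The step has a reaction energy that comes to -11.7 kcal/mol in electronic energy between the minima at the two ends of the path at ωB97M-V/def2-TZVP//B3LYP-D3(BJ)/def2-SVP in the gas phase.

It also has a reaction energy that comes to -2.8 kcal/mol in electronic energy between the minima at the two ends of the path at B3LYP-D3(BJ)/def2-SVP in the gas phase.

It further has a reaction energy that comes to -18.1 kcal/mol in electronic energy between the separate, relaxed molecules of the two sides at ωB97M-V/def2-TZVP//B3LYP-D3(BJ)/def2-SVP in the gas phase.

The blind forecast of -13.0 kcal/mol for the reaction energy in electronic energy between the separate, relaxed molecules of the two sides at ωB97M-V/def2-TZVP//B3LYP-D3(BJ)/def2-SVP in the gas phase turned out 5.1 kcal/mol too high.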